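`COC(=O)C[N+:5](=[CH2:8])[O-:4].c1coc(C[C:1]#[CH:7])n1`

Five atoms make up the ring in which the bonds change: C8, N5, O4, C7 and C1. The reaction as drawn is `COC(=O)C[N+:5](=[CH2:8])[O-:4].c1coc(C[C:1]#[CH:7])n1>>COC(=O)C[N:5]1[CH2:8][C:1](Cc2ncco2)=[CH:7][O:4]1`. The step drawn here, read from left to right, is a 1,3-dipolar cycloaddition of a nitrone to an alkyne.

On the left stands a small molecule with formal charges: N5 carries the positive one, O4 the negative one. N5 is doubly bonded to the methylene carbon C8 and singly bonded to O4, and its third substituent is a methylene group that leads to the ester group. The partner is a terminal alkyne. C7 bears the hydrogen, and C1 bears the methylene group that links the triple bond to the oxazole ring. Two bonds form, C8-C1 and O4-C7. C8 is joined to N5 and C7 to C1, so a ring closes through all five atoms. In the same step, C8-N5 drops to a single bond and C1-C7 drops to a double bond. As drawn on the right, the formal charges are gone, C8 is a ring methylene between N5 and C1, and C7 keeps its hydrogen and now holds O4. The ester group and the oxazole ring are drawn alike on both sides.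

Those are the structures; the path comes next. The setting, unless another is named: electronic energy, B3LYP-D3(BJ)/def2-SVP, the gas phase, with a barrier measured from the complex of the two partners. By bond order is meant the Wiberg bond order in the IAO basis, by charge the IAO charge.

The distances to read along the path are those of C8-C1 and O4-C7. 25% into the stretch of the path in which the bonds change, the electronic energy at B3LYP-D3(BJ)/def2-SVP in the gas phase stands at 12.1 kcal/mol above the complex of the two partners; C8-C1 is 2.42 Å long (bond order 0.16), O4-C7 is 2.27 Å long (0.17).

Where does the transition state lie? 40% of the stretch of the path in which the bonds change lies before the transition state.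

How high does that saddle point stand? The calculation gives a 14.2 kcal/mol barrier in electronic energy above the complex of the two partners at B3LYP-D3(BJ)/def2-SVP in the gas phase. Beside it stands a 17.5 kcal/mol barrier in electronic energy above the complex of the two partners at ωB97M-V/def2-TZVP//B3LYP-D3(BJ)/def2-SVP in the gas phase.

How far have the two forming bonds come at the saddle point? At the transition state the two forming bonds stand, on average, at 30% of their change in bond order; under 40% counts as early and over 60% as late, so it is early; the per cent of the stretch measures something else, the place on the way. Along the path the bonds change in one stage.

The next point to read lies beyond the transition state, again at C8-C1 and O4-C7. 73% into the stretch of the path in which the bonds change, the electronic energy at B3LYP-D3(BJ)/def2-SVP in the gas phase stands at 4.9 kcal/mol below the complex of the two partners; C8-C1 is 1.81 Å long (bond order 0.79), O4-C7 is 1.79 Å long (0.73).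

The path goes on beyond the point at 73% of that stretch: the energy there is still 41.3 kcal/mol above the minimum at the product end of the path. The step has a reaction energy that comes to -46.2 kcal/mol in electronic energy between the minima at the two ends of the path at B3LYP-D3(BJ)/def2-SVP in the gas phase.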